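Put the two structures on the board and take the very first thought they bring: `C/[N+:9]([CH2-:5])=[CH:1]\[C:4](C)=O.CCO[C:3]#[CH:8]>>CCO[C:3]1=[CH:8][C@@H:1]([C:4](C)=O)[N:9](C)[CH2:5]1`. The step drawn here, read from left to right, is a 1,3-dipolar cycloaddition of an azomethine ylide to an alkyne. Partner A is `[CH2-:5]/[N+:9](C)=[CH:1]/[C:4](C)=O`, which bears C1, C4, C5 and N9, and partner B is `[CH:8]#[C:3]OCC`, which bears C3 and C8. Let us read the board slowly. In partner A, C5 is the methylene end and carries the formal negative charge, while N9 carries the formal positive charge and a methyl group. C1 is joined to N9 by the drawn double bond, and C1 bears the acetyl group through C4. In partner B, C3 carries the ethoxy group and C8 carries the one alkyne hydrogen. Two bonds form, C1-C8 and C5-C3. The drawn product holds a five-membered ring.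

From the structures alone, one would go along the dipole end by end. The forecaster reasoned that the acetyl group on C1 would withdraw electron density and make C1 the less nucleophilic end. It reasoned that the unsubstituted C5 should be the most nucleophilic carbon of the dipole. The forecaster thought that the ethoxy group should donate into the alkyne and leave C3 as the carbon that accepts attack. The forecaster concluded that C5 should attack C3 in the dominant interaction, and that C5-C3 should be the shorter forming bond at the transition state. C1-C8 was expected to stay the longer of the two. The forecaster expected an early transition state with both forming bonds still long since ring formation should be strongly exothermic. The forecaster judged that an electron-rich alkyne and a stabilized ylide would make an imperfectly matched pair. It expected that mismatch to put the barrier above that of a strongly activated case.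

Now we turn to the calculation, and we take the geometry before any energy. The saddle point is s-cis: the non-reacting carbonyl group on C1 has its oxygen on the same side of its bond to C1 as the double bond C1-N9. It has a single imaginary frequency of 335i cm-1, and along the path the bonds change in one stage. What are the distances across the two forming bonds? The optimised structure has C1-C8 at 2.63 Å at the transition state. The forecast of 2.62 Å for C1-C8 proved 0.01 Å too short, which counts as a hit. The same structure has C5-C3 at 2.26 Å. The forecast of 2.22 Å for C5-C3 proved 0.04 Å too short, which counts as a hit. The finished ring has C1-C8 at 1.52 Å at the product end of the path and C5-C3 at 1.50 Å.

Lengths give us one view of these bonds, so we want a second measure. The charges are IAO charges and the bond orders are of Wiberg's kind, in the IAO basis, at B3LYP-D3(BJ)/def2-SVP. On that measure the saddle point shows C1-C8 with a bond order of 0.17 at the transition state and C5-C3 with a bond order of 0.26. Elsewhere in the framework stand C8-C3 with a bond order of 2.49, C1-C4 with a bond order of 1.17 and C5-N9 with a bond order of 1.39. Next we look at the motion across the saddle point. Of the stretching of the two forming bonds in the imaginary mode, C5-C3 makes up 81%.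

What of the frontier orbitals of the separate partners? The gap from the HOMO of partner A to the LUMO of partner B at B3LYP-D3(BJ)/def2-SVP, 6.5 eV, is larger than the gap from the HOMO of partner B to the LUMO of partner A at B3LYP-D3(BJ)/def2-SVP, 5.1 eV. Charge also moves between the two molecules at the saddle point: partner A has given up 0.11 e of charge at the transition state, and partner B has taken up 0.11 e of charge at the transition state.

Now we set each forming bond against its whole change along the path. Here C1-C8 stands at 17% of its change in bond order at the transition state, and C5-C3 stands at 26% of its change in bond order. On average the two forming bonds stand at 22% of their change in bond order. As for where the saddle point stands on the path, the blind forecast that the transition state would be early holds: this is an early transition state.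

That leaves the energies, which we have kept for the end of the board. Unless the sentence names something else, read every energy as electronic energy at ωB97M-V/def2-TZVP on geometries from B3LYP-D3(BJ)/def2-SVP in the gas phase and every barrier as measured from the complex of the two partners. For the whole step the calculation gives a -77.8 kcal/mol reaction energy in electronic energy between the minima at the two ends of the path at ωB97M-V/def2-TZVP//B3LYP-D3(BJ)/def2-SVP in the gas phase. The climb to the saddle point comes out as a barrier of 9.0 kcal/mol in electronic energy above the complex of the two partners at ωB97M-V/def2-TZVP//B3LYP-D3(BJ)/def2-SVP in the gas phase. The blind forecast of 12.5 kcal/mol for the barrier in electronic energy above the complex of the two partners at ωB97M-V/def2-TZVP//B3LYP-D3(BJ)/def2-SVP in the gas phase proved 3.5 kcal/mol too high.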